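A: Both channels have the same reactant, `N[NH:7][CH2:8][CH2:4][CH:1]=O`, a chain with a hydrazine group at one terminus and an aldehyde group at the other. Both make a bond between the inner nitrogen N7 and the carbonyl carbon C1, and in both the reacting atoms form a ring of four atoms at the transition state.

B: Then where is the fork?

A: In what leaves. Channel 2 is `N[NH:7]CC[CH:1]=O>>N[N:7]1CC[C:1]1=O.[H][H]`. N7-C1 forms and H7-H1 forms, while C1-H1 breaks and N7-H7 breaks. The products are a four-membered cyclic amide, `NN1CCC1=O`, and dihydrogen.

B: And channel 1?

A: It is `N[NH:7][CH2:8][CH2:4][CH:1]=O>>[CH2:4]=[CH2:8].N[NH:7][CH:1]=O`. N7-C1 forms again, but here C4-C1 breaks and C8-N7 breaks. The two methylene carbons depart as ethene, `C=C`, and the remainder is `NNC=O`.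

B: Two open questions, then. How far has each bond come at each saddle point? How high is each barrier?

A: Bonds to begin with. A word on the measure: the bond orders are of Wiberg's kind, in the IAO basis, at B3LYP-D3(BJ)/def2-SVP on the data set's geometries.

B: Channel 2, the two bonds to the hydrogens that depart?

A: For the bond at carbon, C1-H1 has made 65% of its change in bond order at the transition state of channel 2, and for the one at nitrogen, N7-H7 has made 52% of its change in bond order.

B: And the two new bonds?

A: For the ring closure, N7-C1 has made 53% of its change in bond order; for dihydrogen, H7-H1 has made 34% of its change in bond order. The calculation adds that C1-H1 is further along than H7-H1 at the transition state of channel 2.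

B: The average?

A: Over the set, the four forming and breaking bonds have made 51% of their change in bond order on average at the transition state of channel 2.

B: Now channel 1.

A: For the new bond, N7-C1 has made 67% of its change in bond order at the transition state of channel 1. For the two that break, C4-C1 has made 52% of its change in bond order, and C8-N7 has made 55% of its change in bond order.

B: Which of the two bonds at C1 has changed by the greater share?

A: Here N7-C1 is further along than C4-C1 at the transition state of channel 1. Over the set, the three forming and breaking bonds have made 58% of their change in bond order on average at the transition state of channel 1.

B: Where does that place the two saddle points?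

A: By the computed bond orders, the transition state is central in both channels.

B: Do the bonds change evenly in one channel and unevenly in the other?

A: On that measure, the synchronicity at the transition state of channel 1, 0.92, and that at the transition state of channel 2, 0.89, are about the same.

B: Then the energies. What is the convention?

A: For everything that comes now, barriers are counted from the reactant as the data set optimised it on its own; unless something else is named they are given in electronic energy, in the gas phase, at B3LYP-D3/TZVP. The energies are the RGD1 data set's own, at B3LYP-D3/TZVP; the set assigned each saddle point to its reaction with a trained classifier and reports no path followed from any of them at a DFT level; bond orders and charges are ours, at B3LYP-D3(BJ)/def2-SVP on the data set's geometries.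

B: What do the product sides show?

A: In the comparison, the reaction energy in electronic energy at B3LYP-D3/TZVP in the gas phase (between the molecules of the two sides, each as the data set optimised it on its own) on channel 1, 2.1 kcal/mol, is lower than that on channel 2, 14.7 kcal/mol.

B: And the barriers?

A: In the computed energies, going from channel 1 to channel 2 raises the barrier in electronic energy at B3LYP-D3/TZVP in the gas phase (above the reactant as the data set optimised it on its own) by 23.4 kcal/mol, from 54.9 kcal/mol to 78.3 kcal/mol.

B: The verdict?

A: As computed, channel 1 has the lower barrier of the two channels told here.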